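Two groups sit on the reacting alkene in `c1cnccc1C(=O)/[CH:7]=[CH:8]/c1c[nH]c2c1cccc2.[CH:2]1C[CH:9]=[CH:6][CH:1]=1.c1(Nc2ccccc2)c(c(=O)c1=O)Nc1ccccc1>>c1ccc2c([nH]cc2[C@H:8]2[C@@H:2]3[CH:1]=[CH:6][C@H:9]([C@@H:7]2C(c2ccncc2)=O)C3)c1.c1(ccccc1)Nc1c(c(c1Nc1ccccc1)=O)=O`: C7 bears a ketone carbonyl joined to a pyridine ring, and C8 bears an indole ring. In the cyclopentadiene, C2 and C9 are the outer carbons of the diene, joined through the ring methylene, with C1 and C6 between them. The diphenylsquaramide, a four-membered ring with two carbonyl groups and two phenylamino groups, is drawn the same on both sides.

Which bonds must change? Read left to right, the step is a Diels-Alder reaction of an unsaturated carbonyl compound with a squaramide beside it. C8-C2 forms and C7-C9 forms. C7-C8, C2-C1 and C6-C9 each drop to a single bond, and C1-C6 becomes double.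

What should the transition state look like from the structures? The forecaster had the structures, the bonds that change, the method and what was asked, and no number. The forecaster pictured the diphenylsquaramide gripping the ketone oxygen through its two nitrogen-hydrogen groups. It reasoned that this grip should draw electron density out of the enone and make C8 the more electrophilic end. It argued that the indole on C8 would work partly against this. The forecaster concluded that C8-C2 should be the shorter forming bond and C7-C9 the longer.

What should the barrier depend on? The forecaster reasoned that partly losing the conjugation between indole and ketone would raise the cost. It thought a disubstituted alkene should react less readily than a terminal one. It expected the diphenylsquaramide to bring the barrier down again. OrbMol v2 (a neural network potential) gave energies and structures. The potential was built to copy ωB97M-V with def2-TZVPD. A small network taught on like steps at the potential's target DFT level corrected both geometries and energies.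

What does the transition state look like in the calculation? The saddle point shows C8-C2 at 2.04 Å and C7-C9 at 2.40 Å. The forecast of 2.15 Å for C8-C2 is 0.11 Å longer than the calculated value. For the bond between C7 and C9, the guess of 2.45 Å for C7-C9 is 0.05 Å longer than the calculated value.

How far have the bonds changed there? Bond orders are Wiberg's, from GFN2-xTB. The forming bonds show a C8-C2 bond order of 0.40 at the transition state and a C7-C9 bond order of 0.20. The alkene of the substrate carries a C7-C8 bond order of 1.36. The ring of the cyclopentadiene has a C2-C1 bond order of 1.41, a C1-C6 bond order of 1.39 and a C6-C9 bond order of 1.51.

How large is the barrier? Gas-phase electronic energy is meant, measured from the minimum on the reactant side; in that minimum the molecules form a single complex. The computation yields an 18.1 kcal/mol barrier for this step. The blind forecast of 18.0 kcal/mol for the barrier lies 0.1 kcal/mol under the calculated value. The barrier counts from one conformer and arrangement of the partners, and a lower one may exist.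

Where does the step end? The product side comes with an energy change of -19.3 kcal/mol, from the first minimum to the last, the products staying together as one complex. The drawing leaves out a hydrogen bond from a hydrogen on nitrogen of the diphenylsquaramide to a carbonyl oxygen (two bonds from C7), present at all three points. The carbonyl group on the alkene lies under the diene (endo), and the other approach is not told here.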